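The forecaster thought first that a fairly reactive dipole was meeting a plain terminal alkyne. The step as drawn runs `O=C1CC[N+:1](=[CH2:3])[N-:8]1.C1CC1[C:4]#[CH:7]>>O=C1CC[N:1]2[CH2:3][C:4](C3CC3)=[CH:7][N:8]12`.

As drawn, from left to right, this step is a 1,3-dipolar cycloaddition of an azomethine imine to an alkyne.

Partner A is `[CH2:3]=[N+:1]1CCC(=O)[N-:8]1`, which bears N1, C3 and N8, and partner B is `[CH:7]#[C:4]C1CC1`, which bears C4 and C7.

Any chemist starts by reading the drawing atom by atom. Partner A is a five-membered ring with a carbonyl group and two adjacent nitrogens. N1 carries a positive charge and a double bond to the methylene carbon C3, while N8 carries a negative charge and is bonded to the carbonyl carbon. The other two ring carbons are plain methylene groups. Partner B has a triple bond between C4 and C7. C4 bears the cyclopropyl group, and C7 bears the terminal hydrogen. Two bonds form, C3-C4 and N8-C7. In the drawn product C3-N1 is a single bond and C4-C7 a double bond. The product has two five-membered rings that share a nitrogen-nitrogen bond.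

The forecaster reasoned that the ring carbonyl would lower the electron density of the dipole somewhat. It thought that the cyclopropyl group would make the alkyne slightly richer in electrons. The forecaster expected a barrier of the sort that uncatalysed additions to unactivated alkynes should have. The forecaster argued that N8 should be the more nucleophilic end of the dipole. It judged that C7 should be the more accessible end of the alkyne. The forecaster expected N8-C7 to be the more advanced of the two new bonds. The forecaster expected C3-C4 to stay longer because C3 would have to reach the carbon bearing the cyclopropyl group. The forecaster expected both distances to stay beyond their final values and the alkyne to be only partly bent. It concluded that the transition state would be central.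

Now the calculation, with one note on its energies: the setting, unless another is named: electronic energy, ωB97M-V/def2-TZVP//B3LYP-D3(BJ)/def2-SVP, the gas phase, with a barrier measured from the separated molecules. The path has a single stage. What does it take to bring the two partners to the saddle point? The saddle point can be pulled apart into its two distorted partners, and the bill can be read from there. The 12.0 kcal/mol of electronic energy to distort partner A, the 10.0 kcal/mol of electronic energy to distort partner B and the electronic interaction energy of -14.6 kcal/mol between them add up to the barrier of 7.4 kcal/mol in electronic energy above the separated molecules at B3LYP-D3(BJ)/def2-SVP in the gas phase. Set side by side, the electronic distortion energy of partner A at B3LYP-D3(BJ)/def2-SVP in the gas phase, 12.0 kcal/mol, is larger than that of partner B, 10.0 kcal/mol. On the frontier orbitals, the gap from the HOMO of partner A to the LUMO of partner B at B3LYP-D3(BJ)/def2-SVP, 7.1 eV, is larger than the gap from the HOMO of partner B to the LUMO of partner A at B3LYP-D3(BJ)/def2-SVP, 5.2 eV.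

A chemist has to pick a solvent, and two continuum runs speak to that choice. The barrier, counted from the separated molecules, rises by 2.2 kcal/mol on the way from the gas phase into the SMD (solvation model based on density) continuum model of toluene, at B3LYP-D3(BJ)/def2-SVP, in electronic energy. The barrier, counted from the separated molecules, rises by 4.7 kcal/mol on the way from the gas phase into the SMD (solvation model based on density) continuum model of acetonitrile, at B3LYP-D3(BJ)/def2-SVP, in electronic energy.

How much does the height of the climb depend on the method? With the saddle point and the minima on both sides kept as optimised at B3LYP-D3(BJ)/def2-SVP, the barrier in electronic energy above the separated molecules in the gas phase comes to 7.4 kcal/mol at B3LYP-D3(BJ)/def2-SVP, 10.6 kcal/mol at M06-2X/6-311+G(d,p), 5.8 kcal/mol at PBE0-D3(BJ)/def2-SVP, 9.4 kcal/mol at ωB97X-D/def2-SVP and 11.3 kcal/mol at ωB97M-V/def2-TZVP. The blind forecast of 18.0 kcal/mol for the barrier in electronic energy above the separated molecules at ωB97M-V/def2-TZVP//B3LYP-D3(BJ)/def2-SVP in the gas phase lies 6.7 kcal/mol over the calculated value.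

What about the far end of the path? Between the two ends lies a reaction energy of -58.2 kcal/mol between the separate, relaxed molecules of the two sides, in electronic energy at ωB97M-V/def2-TZVP//B3LYP-D3(BJ)/def2-SVP in the gas phase.

Next comes the shape of the saddle point, which is the part a synthetic chemist can picture. In the finished ring the two new bonds settle at C3-C4 at 1.52 Å at the product end of the path and N8-C7 at 1.39 Å. Back at the saddle point, the optimised structure has C3-C4 at 2.21 Å at the transition state, and the forecast of 2.32 Å for C3-C4 is 0.11 Å longer than the calculated value and counts as a hit. The other forming bond comes in with N8-C7 at 2.23 Å; the forecast of 2.14 Å for N8-C7 is 0.09 Å shorter than the calculated value and counts as a hit.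

Lengths are one ruler, and bond orders are a second. For this second ruler, bond orders are Wiberg bond orders in the IAO basis, at B3LYP-D3(BJ)/def2-SVP. The bond order of C3-C4 at the transition state, 0.33, and that of N8-C7, 0.28, are about the same. The two bonds of the starting partners show a C3-N1 bond order of 1.40 at the transition state and a C4-C7 bond order of 2.47. How far along the road does that put the saddle point? C3-C4 stands at 32% of its change in bond order, and N8-C7 stands at 25% of its change in bond order. By this measure, the forecast that N8-C7 would be the more advanced bond does not hold. On average the two forming bonds stand at 29% of their change in bond order. The blind forecast that the transition state would be central does not hold: this is an early transition state.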